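`[CH2:7]1[N:4]([CH2:3][CH2:9][N:5]([CH2:8]1)[CH2:6]C/C(=N\O)c1ccccc1)[c:1]1[n:2]ccs1`

I start at the ring C8-C7-N4-C3-C9-N5. Here is the whole molecule: `[CH2:7]1[N:4]([CH2:3][CH2:9][N:5]([CH2:8]1)[CH2:6]C/C(=N\O)c1ccccc1)[c:1]1[n:2]ccs1`. No bond forms or breaks: this is a piperazine ring leaving its chair. I walk round it. N4 and N5 sit opposite each other, with C7 and C8 on one side and C3 and C9 on the other. N4 holds a thiazole through C1, and C1 is bonded to N2 and to the ring sulfur. N5 holds C6, which leads through one further methylene to the oxime carbon, and that carbon also bears a phenyl group. Behind both geometries and energies stands OrbMol v2 (a neural network potential). The drawing leaves me questions. Which chair does the walk begin in? Where does the ring go from there? What does N4 do on the way, with the thiazole on it? How far does the thiazole turn? How much energy does the crossing cost, and does the end lie above the start? I take the shape first. The chair is the one in which C6 on N5 is equatorial. The ring starts as a chair and finishes as a boat-like form. At the saddle point the sum of the three bond angles at N4 comes to 360°; it is about 350° in the chair and about 360° in the boat-like form. The tilt about N4-C1, counted from flat, is about 10° at the transition state. The potential was built to copy ωB97M-V/def2-TZVPD. Now I turn to the energies. The scale is gas-phase electronic energy, from the starting form, save where noted. The path crosses a saddle point 5.9 kcal/mol above the start in electronic energy, and I also get a free energy barrier of 6.1 kcal/mol at 298 K (Grimme's treatment of low modes). The path was traced from a single initial conformer. The end lies 4.8 kcal/mol above the start in electronic energy. In free energy at 298 K, end minus start is 4.8 kcal/mol. I also read a barrier of 1.1 kcal/mol in electronic energy for the way back. That closes my walk at the boat-like form. The step stops short of the inverted chair, which was not calculated.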